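`C[C@H:9]1[C:6](=O)[O:7][CH2:1][CH:2]=[C:5]1F>>C/[CH:9]=[C:5](\F)[CH:2]=[CH2:1].O=[C:6]=[O:7]`

`C[C@H:9]1[C:6](=O)[O:7][CH2:1][CH:2]=[C:5]1Cl>>C/[CH:9]=[C:5](\Cl)[CH:2]=[CH2:1].O=[C:6]=[O:7]`

As drawn, from left to right, either reaction is a retro-hetero-Diels-Alder loss of carbon dioxide from a 3,6-dihydro-2-pyranone to a diene.

The fluoro member and the chloro member start from the same six-membered ring, a cyclic ester with one carbon-carbon double bond and a methyl group. C9 carries the methyl group and is bonded to the carbonyl carbon C6. C6 is bonded to the ring oxygen O7, O7 to the methylene carbon C1, and C1 to C2. C2 is double-bonded to C5, and C5 is bonded to C9. In both members, C9-C6 breaks and C1-O7 breaks, and no new link forms between separate atoms. C9-C5 rises to a double bond, C2-C1 rises to a double bond, O7-C6 rises to a double bond, and C5-C2 drops to a single bond. The one group that differs sits on C5: fluorine in the fluoro member, chlorine in the chloro member. C5 is an end of neither breaking bond; it stands next to C9, which loses its bond to C6. The products are carbon dioxide, built from C6, O7 and the carbonyl oxygen, and a diene with the chain C1, C2, C5, C9, with the halogen on C5 and the methyl group on C9.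

Two barriers that lie 1.0 kcal/mol or less apart count as too close to call; the numbers compared are electronic energies in the gas phase; each structure is the one optimised at B3LYP-D3(BJ)/def2-SVP, whatever the level of its energy; both members' barriers are counted from the reactant at its lowest located minimum.

At B3LYP-D3(BJ)/def2-SVP the calculation gives 35.6 kcal/mol for the fluoro member and 37.4 kcal/mol for the chloro member; the fluoro member's is the lower by 1.8 kcal/mol.

The fluoro member comes to a barrier of 33.4 kcal/mol at B3LYP-D3(BJ)/def2-TZVP, the chloro member to one of 35.3 kcal/mol: the two lie 1.9 kcal/mol apart, and the fluoro member has the lower barrier.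

The fluoro member's barrier moves by -2.2 kcal/mol from B3LYP-D3(BJ)/def2-SVP to B3LYP-D3(BJ)/def2-TZVP, the chloro member's by -2.1 kcal/mol; taken as the chloro member's barrier less the fluoro member's, the gap is +1.8 kcal/mol at B3LYP-D3(BJ)/def2-SVP and +1.9 kcal/mol at B3LYP-D3(BJ)/def2-TZVP, a move of 0.1 kcal/mol.

Over 387 counted pairs, made of 306 reactions of this class, a gap moves by 0.4 kcal/mol in the median where a barrier moves by 3.0 kcal/mol (sizes alone), and by 0.8 kcal/mol or less in eight pairs of ten; where the gap is called at B3LYP-D3(BJ)/def2-SVP, in 267 pairs, the order holds at B3LYP-D3(BJ)/def2-TZVP in 244, turns in none and is too close to call in 23; this pair is among those counted.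

For a further pair of this class, take the gap at B3LYP-D3(BJ)/def2-SVP as the estimate of the gap at B3LYP-D3(BJ)/def2-TZVP, usually to within 0.8 kcal/mol; a single barrier is another matter: its median move, 3.0 kcal/mol, is at least twice the gap's, 0.4 kcal/mol; these numbers leave aside how near either level comes to the truth.

For this pair the gap's move is 0.1 kcal/mol: within the 0.8 kcal/mol of eight in ten; the fluoro member has the lower barrier at B3LYP-D3(BJ)/def2-SVP and at B3LYP-D3(BJ)/def2-TZVP alike: the order holds.

How often such an estimate holds was counted on some computed cases of the class; for further cases it may hold less often.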